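`COc1c[c:10]([CH3:6])[c:8](-[n:7]2[c:1]3[cH:4]cncc3n([c:9]2=[O:5])Cc2cc3c(ccc(c3)Cl)n2CCCC#N)[cH:2]c1`

The part that moves is the single bond N7-C8 in this molecule: `COc1c[c:10]([CH3:6])[c:8](-[n:7]2[c:1]3[cH:4]cncc3n([c:9]2=[O:5])Cc2cc3c(ccc(c3)Cl)n2CCCC#N)[cH:2]c1`. On the side of C8 stands a benzene ring, which carries a methoxy group on the carbon opposite C8. On the side of N7 stands a pyridine ring fused to a cyclic urea, and N7 is one of the nitrogens of that urea. Its other nitrogen carries a methylene link to a chloroindole, and the indole nitrogen carries a chain of three methylene groups ending in a nitrile. No bond forms or breaks along the way, and the start and the end are drawn alike. The step is the passage of two linked aromatic rings through a common plane. The bond N7-C8 is the axis, and the benzene ring turns about it against the fused system. Of the four atoms beside the axis, C10 bears a methyl group, C2 bears a hydrogen, C1 belongs to a fused ring and C9 bears a carbonyl oxygen. The neural network potential OrbMol v2 yielded both energies and geometries. The hydrogen H4 sits on the pyridine carbon bonded to C1, H2 sits on C2, and H6 belongs to the methyl group on C10.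

The drawing leaves several questions open. How far are the rings turned from each other at the start and at the end? Which atoms face each other when the rings pass? What happens to the axis and to the angle beside it? How near do the hydrogens and the carbonyl oxygen come to their partners? What does the passage cost in energy, and do the start and the end lie level?

The shape comes first. At the transition state C1 faces C2 and C9 faces C10. The twist about N7-C8 goes from about 70° through 2° in the transition structure to about 65°. The dihedral angle C1-N7-C8-C10 measures -177° at the saddle. The axis and its neighbouring angle follow the same path. N7-C8 passes from 1.43 Å through 1.45 Å at the transition state to 1.43 Å. The angle N7-C8-C2 is 119° at the start, 115° at the saddle and 119° at the end. The contacts at the crossing come next. Where C1 passes C2, H4···H2 closes to 1.72 Å at the saddle point. Where C9 passes C10, O5···H6 closes to 2.29 Å at the saddle point. The potential was fitted to ωB97M-V/def2-TZVPD. The energies of these points come from the same calculation. Barriers start from the starting form, as gas-phase electronic energy. The passage takes a climb of 22.9 kcal/mol to the saddle point. The barrier rests on one initial conformer. The end lies at 0.0 kcal/mol against the start, which counts as level. A second flat form, C1 beside C10, was left out.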